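On seeing the two structures, the forecaster thought of a single ring closure in which both ends of the diazo unit would add across the alkene. To fix the names, partner A is `COC(=O)[CH:9]=[N+:1]=[N-:7]`, which bears N1, N7 and C9, and partner B is `[CH2:4]=[CH:2]SC`, which bears C2 and C4. As drawn, partner A carries a methyl ester group on C9, and C9 is joined to N1, which is joined in turn to the terminal N7. Partner B carries a methylthio group on C2, and C4 is its unsubstituted methylene end. Two bonds are made: C9-C2 forms and N7-C4 forms, so the reacting atoms close a ring of five.

The forecaster reasoned that the ester group would pull electron density out of the dipole and bring its empty orbital down. It reasoned that the sulfur would push density into the alkene and gather it on C4. The forecaster concluded that the leading interaction should run from the filled alkene orbital to the empty dipole orbital. On that ground it expected N7-C4 to be the shorter of the two forming bonds at the saddle point, and it expected C9-C2 to be the longer one. For the barrier, the forecaster argued that the pairing of the two substituents should bring the frontier orbitals closer. It also held that exchanging pi bonds for two new sigma bonds should release much energy. The forecaster inferred that such a reaction should pass through an early transition state with both forming bonds still long.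

The orbital argument can be set beside the frontier energies of the two molecules taken alone. Here the calculation finds that the gap from the HOMO of partner B to the LUMO of partner A at B3LYP-D3(BJ)/def2-SVP, 3.8 eV, is smaller than the gap from the HOMO of partner A to the LUMO of partner B at B3LYP-D3(BJ)/def2-SVP, 6.9 eV.

The geometry comes next. The calculation locates a saddle point with the ester carbonyl group s-trans to the C=N bond of the diazo unit and with a single imaginary frequency of 478i cm-1, and it shows C9-C2 at 2.29 Å and N7-C4 at 2.09 Å at the transition state. At the far end of the path the ring has C9-C2 measuring 1.55 Å at the product end of the path and N7-C4 measuring 1.48 Å.

How far each bond has changed, and how the charge is shared out, needs a definition: bond orders are Wiberg bond orders in the IAO basis and charges are IAO charges, at B3LYP-D3(BJ)/def2-SVP. By this count the bond order of C9-C2 at the transition state, 0.35, is smaller than that of N7-C4, 0.41. Expressed as progress, the two forming bonds have made 39% of their change in bond order on average at the transition state. The calculation also states that at the transition state, N7-C4 and C9-C2 are about equally far along, and that along the path the bonds change in one stage. For the flow of charge between the two molecules it gives a net charge of -0.01 e on partner A at the transition state.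

The energies need their convention as well: the level is ωB97M-V/def2-TZVP//B3LYP-D3(BJ)/def2-SVP in the gas phase and the energies are given in enthalpy, unless something else is named; a barrier is counted from the complex of the two partners. The climb to the saddle point comes out as a barrier of 24.9 kcal/mol in enthalpy above the complex of the two partners at ωB97M-V/def2-TZVP//B3LYP-D3(BJ)/def2-SVP in the gas phase. For the ring closure as a whole the calculation gives a reaction energy of -23.7 kcal/mol in enthalpy between the minima at the two ends of the path at ωB97M-V/def2-TZVP//B3LYP-D3(BJ)/def2-SVP in the gas phase.

The guesses can now be taken one at a time. On the carbon-carbon distance, the blind forecast of 2.35 Å for C9-C2 at the transition state came out 0.06 Å too long, which counts as a hit. On the nitrogen-carbon distance, the forecast of 2.15 Å for N7-C4 came out 0.06 Å too long, which counts as a hit. On the position of the saddle point along the path, the blind forecast that the transition state would be early holds: this is an early transition state. On the height of the climb, the blind forecast of 18.0 kcal/mol for the barrier in enthalpy above the complex of the two partners at ωB97M-V/def2-TZVP//B3LYP-D3(BJ)/def2-SVP in the gas phase came out 6.9 kcal/mol too low.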